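Let us begin with the bonds to be made and broken in `C[C:1](/[CH:9]=[CH:6]/C(=O)C(F)(F)F)=[N+:3]=[N-:8]>>C[C:1]1=[CH:9][C@H:6](C(=O)C(F)(F)F)[N:8]=[N:3]1`. C6-N8 forms, and that one new bond closes a ring through C1, C9, C6, N8 and N3. Nothing in the drawing breaks outright. C6-C9 and C1-N3 drop to single bonds, and C9-C1 rises to a double bond. The step drawn here, read from left to right, is a 1,5-electrocyclisation of a vinyldiazo compound to a 3H-pyrazole. In the transition state on this path, the ketone carbonyl group is s-trans to the reacting C6-C9 double bond.

Now we have our questions on the board. How high does the saddle point stand above the open chain? When one of us says "the barrier", which number is meant, and how far apart do the candidates lie? We settle our terms here: unless something else is named, an energy here is an electronic energy at ωB97M-V/def2-TZVP on geometries from B3LYP-D3(BJ)/def2-SVP in the gas phase and a barrier is counted from the minimum at the reactant end of the path.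

With that agreed, we write the bare electronic energy at the top of the board, and the step has a barrier that comes to 23.9 kcal/mol in electronic energy above the minimum at the reactant end of the path at ωB97M-V/def2-TZVP//B3LYP-D3(BJ)/def2-SVP in the gas phase. Let us walk along the kinds of energy, one at a time. The structures stay as they are on the board; only the quantity we quote moves. Zero-point energy comes next, and beside it we write a barrier that comes to 23.0 kcal/mol in electronic energy with zero-point energy above the minimum at the reactant end of the path at ωB97M-V/def2-TZVP//B3LYP-D3(BJ)/def2-SVP in the gas phase. We can note the shift as well: the barrier, counted from the minimum at the reactant end of the path, moves by 0.9 kcal/mol when electronic energy with zero-point energy takes the place of electronic energy at B3LYP-D3(BJ)/def2-SVP in the gas phase: the two values count as about the same.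

The enthalpy of activation is the difference in enthalpy between the transition state and the reactant minimum, the heat that a mole of molecules takes up on reaching the saddle point at constant pressure. For our step the board now carries a barrier that comes to 22.2 kcal/mol in enthalpy above the minimum at the reactant end of the path at ωB97M-V/def2-TZVP//B3LYP-D3(BJ)/def2-SVP in the gas phase. The barrier, counted from the minimum at the reactant end of the path, falls by 1.7 kcal/mol when enthalpy takes the place of electronic energy at B3LYP-D3(BJ)/def2-SVP in the gas phase.

Free energy is the next entry, and here the step has a barrier that comes to 24.4 kcal/mol in free energy (harmonic, 1 atm) above the minimum at the reactant end of the path at ωB97M-V/def2-TZVP//B3LYP-D3(BJ)/def2-SVP in the gas phase. The barrier, counted from the minimum at the reactant end of the path, moves by 0.5 kcal/mol when free energy (harmonic, 1 atm) takes the place of electronic energy at B3LYP-D3(BJ)/def2-SVP in the gas phase: the two values count as about the same. Then we take up the low modes, and the saddle point carries a barrier that comes to 23.9 kcal/mol in free energy (low modes after Grimme, 1 atm) above the minimum at the reactant end of the path at ωB97M-V/def2-TZVP//B3LYP-D3(BJ)/def2-SVP in the gas phase. The standard state is the last thing we change on the board, and the harmonic entry becomes a barrier that comes to 24.4 kcal/mol in free energy (harmonic, 1 M) above the minimum at the reactant end of the path at ωB97M-V/def2-TZVP//B3LYP-D3(BJ)/def2-SVP in the gas phase. With low modes after Grimme we write a barrier that comes to 23.9 kcal/mol in free energy (low modes after Grimme, 1 M) above the minimum at the reactant end of the path at ωB97M-V/def2-TZVP//B3LYP-D3(BJ)/def2-SVP in the gas phase.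

Where does the step lead, once the ring is closed? The step has a -6.4 kcal/mol reaction energy in electronic energy between the minima at the two ends of the path at ωB97M-V/def2-TZVP//B3LYP-D3(BJ)/def2-SVP in the gas phase. It also shows a 2.5 kcal/mol reaction energy in electronic energy between the minima at the two ends of the path at B3LYP-D3(BJ)/def2-SVP in the gas phase.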